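Which bonds have to be made and broken in `[CH:7]#[N+:6][NH-:2].CCO[C:8]#[CH:3]>>CCO[c:8]1[nH:2][n:6][cH:7][cH:3]1`, and how high is its barrier?

Two bonds have to be made, C7-C3 and N2-C8, and none is drawn as breaking. The step drawn here, read from left to right, is a 1,3-dipolar cycloaddition of a nitrile imine to an alkyne. In the nitrile imine, C7 bears one hydrogen and is triple-bonded to N6, which carries the positive formal charge; N6 is joined to N2, which carries the negative formal charge and one hydrogen. In the alkyne, C3 is the terminal carbon with one hydrogen, and C8 bears the ethoxy group through its oxygen. The triple bonds C7-N6 and C3-C8 become ring bonds. New in the product is a five-membered ring without formal charges, where N2 bears its hydrogen, C8 the ethoxy group, and C7 and C3 one hydrogen each.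

Geometries from B3LYP-D3(BJ)/def2-SVP; on them electronic energies in the gas phase, barriers from the separated molecules. At B3LYP/def2-SVP this step's barrier is 11.4 kcal/mol, at B3LYP-D3(BJ)/def2-SVP 7.2 kcal/mol: a move by -4.2 kcal/mol. That move has a median of -6.0 kcal/mol in its class (112 steps computed alike) and runs from -7.6 kcal/mol to -4.8 kcal/mol in eight of ten: this step lies over the upper end of that span. What carries over to a next step computed alike is the barrier at B3LYP/def2-SVP plus the class's median, with an allowance of 1.6 kcal/mol, as an estimate of the barrier at B3LYP-D3(BJ)/def2-SVP: the sum lay that near in eight of ten or more of the steps counted. If nothing is added, this step's barrier at B3LYP/def2-SVP is 4.2 kcal/mol off the one at B3LYP-D3(BJ)/def2-SVP; the sum with the median, 5.4 kcal/mol, is 1.8 kcal/mol off, outside the allowance. The 112 steps counted include this step.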